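Student: How high is the barrier for turning `[H]/N=C\OOC(C)=O` into `[H]/N=C\OC1(C)OO1`, and what does the transition state look like?

Tutor: Let me begin with what a forecaster made of the two drawings alone, and then go through the calculation item by item. The forecaster pictured a four-centred shift in which the iminyl carbon would slip from one oxygen to the other. It reasoned that such a shift should suffer from poor orbital alignment. The forecaster argued that the conjugation of the ester group would be given up on the way, and that the donation of the peroxide oxygen into the imine fragment would go with it. The forecaster thought that the nitrogen lone pair could support the migrating carbon as its old bond stretches, and it expected that carbon to stand well away from its old oxygen at the saddle point. The forecaster judged that the product with its small ring should be costly to make, and it expected the transition state to be late for that reason. The ring-closing bond was expected to be under way there but still stretched. From these costs the forecaster guessed its barrier.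

Now read the labelled reaction yourself: `[H]/N=[CH:6]\[O:8]O[C:9](C)=[O:7]>>[H]/N=[CH:6]\[O:7][C:9]1(C)O[O:8]1`. In the reactant, C6 is the imine carbon, and it is attached to the peroxide oxygen O8. The other peroxide oxygen is attached to C9, which carries a methyl group and the carbonyl oxygen O7. In the product, C6 is attached to O7, and C9 sits in a three-membered ring with both peroxide oxygens. So C6-O8 breaks, C6-O7 forms and C9-O8 forms, and C9-O7 drops to a single bond. At the transition state the reacting atoms C6, O8, C9 and O7 form a ring of four atoms. As for the course of the change, the path has a single stage.

Take the geometry bond by bond, starting with the one that closes the small ring. The optimised saddle point has C9-O8 at 1.61 Å at the transition state, and the same bond ends as C9-O8 at 1.38 Å at the product end of the path. The blind forecast of 1.80 Å for C9-O8 at the transition state came out 0.19 Å too long.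

Next comes the bond that C6 gives up. It starts as C6-O8 at 1.38 Å at the reactant end of the path, and the saddle point shows C6-O8 at 1.92 Å at the transition state. For this distance, the forecast of 2.00 Å for C6-O8 came out 0.08 Å too long, which counts as a hit.

The third bond is the one that C6 makes to the former carbonyl oxygen. In the computed structure, C6-O7 at the transition state, 1.99 Å, is longer than C6-O8, 1.92 Å.

How far has each bond come in terms of bonding? A word on definitions is needed here: the charges are IAO charges and the bond orders are of Wiberg's kind, in the IAO basis, at B3LYP-D3(BJ)/def2-SVP. By that count, C9-O8 has made 58% of its change in bond order at the transition state, and C6-O8 has made 64% of its change in bond order. For the new bond at C6, C6-O7 has made 31% of its change in bond order, and along the path C6-O7 lags behind C6-O8. The former carbonyl bond appears as C9-O7 with a bond order of 1.42 at the transition state. Over the whole set, the three forming and breaking bonds have made 51% of their change in bond order on average. Turning to where the saddle point lies on the path: the blind forecast that the transition state would be late does not hold: the saddle point is central.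

The charges can be followed atom by atom. The carbonyl oxygen goes from O7 with a charge of -0.39 e at the reactant end of the path to O7 with a charge of -0.50 e at the transition state. The peroxide oxygen goes from O8 with a charge of -0.16 e at the reactant end of the path to O8 with a charge of -0.25 e at the transition state.

That leaves your question about the height. One convention applies: unless something else is named, an energy here is an electronic energy at ωB97M-V/def2-TZVP on geometries from B3LYP-D3(BJ)/def2-SVP in the gas phase, and a barrier is counted from the minimum at the reactant end of the path. Between the two ends, the calculation finds a reaction energy in electronic energy between the minima at the two ends of the path at ωB97M-V/def2-TZVP//B3LYP-D3(BJ)/def2-SVP in the gas phase that comes to 21.2 kcal/mol. The climb to the saddle point comes out as a 66.6 kcal/mol barrier in electronic energy above the minimum at the reactant end of the path at ωB97M-V/def2-TZVP//B3LYP-D3(BJ)/def2-SVP in the gas phase. The blind forecast of 42.0 kcal/mol for the barrier in electronic energy above the minimum at the reactant end of the path at ωB97M-V/def2-TZVP//B3LYP-D3(BJ)/def2-SVP in the gas phase came out 24.6 kcal/mol too low.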